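`O=[C:1]=[CH:3]F.CCO[CH:7]=[CH2:6]`

A fluorine and a hydrogen sit on C3, next to the ketene carbon C1, and an ethoxy group and a hydrogen sit on C7, next to the methylene end C6, in `O=[C:1]=[CH:3]F.CCO[CH:7]=[CH2:6]>>CCO[C@@H:7]1[C:1](=O)[C@@H:3](F)[CH2:6]1`. As drawn, from left to right, this step is a [2+2] cycloaddition of a ketene with an alkene to a cyclobutanone.

What are the two molecules on the left? The fluoroketene `O=[C:1]=[CH:3]F` has C1 double-bonded both to oxygen and to C3. Ethyl vinyl ether, `[CH2:6]=[CH:7]OCC`, has its double bond between C7 and C6.

What stands on the right? The cyclobutanone `CCO[C@H:7]1[CH2:6][C@H:3](F)[C:1]1=O` has a four-membered ring of C1, C3, C6 and C7. C1 is its carbonyl carbon, between the two substituted carbons, and C6 lies across the ring from it. Each of C3 and C7 is drawn with a defined configuration.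

Which bonds differ between the two sides? C3-C6 is a new bond, and C1-C7 is a new bond. C3-C1 drops to a single bond. C7-C6 drops to a single bond.

All energies are electronic energies in the gas phase; both levels are run on one set of geometries, from B3LYP-D3(BJ)/def2-SVP; a reaction energy is the difference between the separate, relaxed molecules of the two sides.

From B3LYP/def2-SVP to B3LYP-D3(BJ)/def2-SVP this step's reaction energy goes from -30.4 kcal/mol to -34.4 kcal/mol: the reaction energy shifts by -4.0 kcal/mol.

Among the 85 steps counted for this class, the shift has its median at -6.2 kcal/mol; -7.5 kcal/mol to -5.0 kcal/mol holds eight of ten; this step is among those counted and lies over that span.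

As to a further step of the class, the reaction energy at B3LYP-D3(BJ)/def2-SVP is estimated as the one at B3LYP/def2-SVP less 6.2 kcal/mol, allowing 1.3 kcal/mol, as far as that span reaches from the median; the margin tells how well the one level can stand in for the other in this class, not how accurate either is.

On this step: -30.4 kcal/mol less 6.2 kcal/mol gives -36.6 kcal/mol, where B3LYP-D3(BJ)/def2-SVP gives -34.4 kcal/mol; 2.2 kcal/mol apart, outside the margin.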